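Bonds to make and break in `COC[C:5](=[O:1])/[CH:6]=[C:3](/C)[O:9][CH:4]=O>>COC/[C:5]([O:1][CH:4]=O)=[CH:6]/[C:3](C)=[O:9]`: O1-C4 forms and O9-C4 breaks, with the formyl carbon C4 passing from O9 over to O1. Now the starting molecule, end to end. C5 is a ketone carbon: O1 is its carbonyl oxygen, and it carries a methoxymethyl group on one side and C6 on the other. C6 bears a single hydrogen and is double-bonded to C3. C3 carries a methyl group and O9. O9 links this chain to the formyl group, whose carbon C4 holds one hydrogen and a carbonyl oxygen of its own, an oxygen with no label. The two reacting oxygens stand at the ends of the same three-carbon stretch, C5, C6 and C3. Along that stretch, C5-C6 rises to a double bond, C6-C3 drops to a single bond, O1-C5 drops to a single bond and C3-O9 rises to a double bond. New in the product: the formyl group is bonded to O1, and C3 is a ketone carbon with O9 as its carbonyl oxygen.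

A card (the numbers of one class's reactions, counted together) of this reaction's class rests on 38 reactions that we have computed ourselves; each is, as drawn, a 1,5-shift of an acyl group between the two oxygens of an enol ester of a 1,3-dicarbonyl compound; they all start from an enol formate, acetate or other ester formed at the acetyl group of a 1,3-diketone, or an enol acetate formed at the formyl group of a 3-oxoaldehyde; they have 9 to 13 non-hydrogen atoms in all. Energies are electronic energies at ωB97M-V/def2-TZVP//B3LYP-D3(BJ)/def2-SVP in the gas phase; a barrier counts from the minimum at the reactant end of the path. The barriers on the card centre on a median of 14.3 kcal/mol and, for eight of ten, stay between 11.6 kcal/mol and 15.7 kcal/mol. With each member left out in turn, the median of the others misses its barrier by 1.5 kcal/mol on the mean and comes within two kcal/mol for 71% of them. Without this reaction in the count the card's median, its estimate, is 14.4 kcal/mol. The calculation on this reaction itself puts the barrier at 12.8 kcal/mol. This barrier lies inside the span in which eight of ten of the card's barriers lie. 1.6 kcal/mol too high: so the estimate came out, a miss about as large as the card's mean error of 1.5 kcal/mol. At the saddle point, the card has O1-C4 between 1.67 Å and 1.77 Å in eight of ten reactions and estimates 1.74 Å; calculated: 1.68 Å; the card has O9-C4 between 1.67 Å and 1.78 Å in eight of ten reactions and estimates 1.74 Å; calculated: 1.70 Å.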